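`[H]/N=[CH:4]\[N:3](/[CH:2]=[O+]/[H])[CH-:9]C`

A: Start with the bonds. C2-C4 forms. C4-N3 breaks. The reaction is `[H]/N=[CH:4]\[N:3](/[CH:2]=[O+]/[H])[CH-:9]C>>[H]/N=[CH:4]\[CH:2](O)/[N:3]=[CH:9]\C`.

B: So the imine carbon C4 leaves N3 and ends up on C2, the neighbouring carbon that carries the protonated oxygen. What else is attached to N3?

A: In `[H]/N=[CH:4]\[N:3](/[CH:2]=[O+]/[H])[CH-:9]C` the nitrogen N3 holds three carbons: C4, C2 and the carbanion carbon C9, which bears a methyl group. In `[H]/N=[CH:4]\[CH:2](O)/[N:3]=[CH:9]\C` it keeps only C2 and C9. C9-N3 rises to a double bond, and the formal charges on oxygen and on C9 are gone. C2 becomes a carbon with four single bonds, one of them to a hydroxyl group.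

B: Then C4 moves from one atom to the atom next door, and N3, C2 and C4 are the three atoms to watch. My questions: does the path pass through a resting place? Where on it does the transition state lie? How high is it? And which of the two bonds to C4 has come further there?

A: Conventions before anything else: the bond orders are of Wiberg's kind, in the IAO basis and the charges are IAO charges. For the energies, the level is B3LYP-D3(BJ)/def2-SVP in the gas phase and the energies are given in electronic energy, unless something else is named; a barrier is counted from the minimum at the reactant end of the path.

B: Good. The shape of the path, then.

A: The path runs in one stage. As for the location, the transition state comes at 38% of the stretch of the path in which the bonds change, and judged by how far the bond changes have come, the transition state is early.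

B: And the two bonds to C4 at that saddle point?

A: C2-C4 is further along than C4-N3 at the transition state.

B: How high is the top?

A: The calculation finds a 21.7 kcal/mol barrier in electronic energy above the minimum at the reactant end of the path at B3LYP-D3(BJ)/def2-SVP in the gas phase. With the energy taken again on the same geometry, it comes out as a 20.2 kcal/mol barrier in electronic energy above the minimum at the reactant end of the path at ωB97M-V/def2-TZVP//B3LYP-D3(BJ)/def2-SVP in the gas phase.

B: Now walk me past the top. I want to see C4 while it is held by both C2 and N3. How long are the two contacts, and what are their bond orders?

A: There is a point for that: at 49% of the stretch of the path in which the bonds change the electronic energy at B3LYP-D3(BJ)/def2-SVP in the gas phase is 18.6 kcal/mol above the minimum at the reactant end of the path, with C2-C4 at 1.76 Å (bond order 0.63), C4-N3 at 1.69 Å (0.49).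

B: For each bond by itself, where is the midpoint of its change?

A: Computed, C2-C4 reaches half of its change at 40% of the stretch of the path in which the bonds change, and C4-N3 reaches half of its change at 49% of that stretch.

B: Then go to the product end. What I want to look at there is whether anything remains between C4 and N3, what length the new bond to C2 has taken, and where the energy stands.

A: Close to the end of the stretch, at 99% of the stretch of the path in which the bonds change the electronic energy at B3LYP-D3(BJ)/def2-SVP in the gas phase is 20.1 kcal/mol below the minimum at the reactant end of the path, with C2-C4 at 1.58 Å (bond order 0.89), C4-N3 at 2.17 Å (0.05).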